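`[CuH:5]<-1<-2(<-[CH2:3]=[CH:4]1c1c(NC)c(n(CCCC)nc1-c1ccccc1)=O)<-[P:1](C(C)C)(CC[P]2(C(C)C)C(C)C)C(C)C`

Begin with the organic partner, a vinyl group, C3-C4, held side-on on Cu5. Its C4 sits on a six-membered ring with two bonded nitrogens and a ring carbonyl, and that ring also carries a butyl group on nitrogen, a methylamino group and a phenyl group. Here is the step: `[CuH:5]<-1<-2(<-[CH2:3]=[CH:4]1c1c(NC)c(n(CCCC)nc1-c1ccccc1)=O)<-[P:1](C(C)C)(CC[P]2(C(C)C)C(C)C)C(C)C>>[Cu:5]<-1([C@@H:4]([CH3:3])c2c(nn(CCCC)c(=O)c2NC)-c2ccccc2)<-[P](C(C)C)(CC[P:1]1(C(C)C)C(C)C)C(C)C`

The change drawn is an insertion of an alkene into a copper-hydrogen bond that leaves copper on the inner carbon. How do you read the drawing? An arrow in the drawing shows a ligand atom that lends electrons to the metal, and arrows from neighbouring carbons stand for one side-on hold. What else sits on the metal? At the start Cu5 holds bis(diisopropylphosphino)ethane, with P1 as one of its phosphorus atoms, and H5 is attached to Cu5 as well. Which atoms move? By the drawing, C3-H5 forms, and Cu5-H5 and Cu5-C3 break. At the end C3 has become a methyl group, and C4 carries Cu5, that methyl group, the ring and one hydrogen.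

Now the questions the drawing leaves open. Who decided which carbon keeps the metal? The direction of addition was set by the drawing and not found by the calculation, and the direction that puts Cu5 on C3 is not part of this account. Did anything else on the organic partner get a turn? No other reactive group of the molecule was tested. And the electrons on the complex, how were they paired? All three points were computed with paired spins, as a singlet. The coordinates and energies stem from OrbMol v2 (a neural network potential); OrbMol v2 approximates ωB97M-V/def2-TZVPD, and a small network taught at this level on similar steps corrected geometries and energies alike.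

Now follow the shape through the three points. Has H5 left copper by the saddle point? Cu5-H5 is 1.59 Å both at the start and at the transition state. And how does it stand to C3? C3-H5 is 1.77 Å at the transition state and 1.09 Å at the end. What about the carbon that lets go of the metal? Cu5-C3 is 2.10 Å at the transition state, against 2.13 Å at the start and 3.04 Å at the end. What happens between the two alkene carbons? At the saddle point C4-C3 stands at 1.41 Å; it is 1.37 Å at the start and 1.53 Å at the end. Where does the metal finish? At the end Cu5-C4 comes to 2.03 Å. Does P1 stay on copper? Cu5-P1 is 2.32 Å at the saddle and 2.30 Å at the end.

Now turn to the energies. Values are gas-phase electronic energy, counted from the starting form. Crossing the saddle point takes an activation barrier of 5.5 kcal/mol. The path began from a single starting conformer. And the overall balance? The step ends 21.0 kcal/mol below its start. Keep one thing in view as you read these two values: electronic energies contain no zero-point energy, and a hydrogen moves in this step.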